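`C[C@@H](c1ccc([N+](=O)[O-])cc1)[CH:4]=[O+:9][BH3-:6]`

What sits on the reacting atoms? C4 carries one hydrogen and a branched carbon that bears a methyl group and a para-nitrophenyl ring. O9 is double-bonded to C4 and also joined to B6, with a formal plus charge on O9 and a formal minus charge on B6. B6 holds three hydrogens, and H6 is one of them.

Written out, the step is `C[C@@H](c1ccc([N+](=O)[O-])cc1)[CH:4]=[O+:9][BH3-:6]>>C[C@@H](c1ccc([N+](=O)[O-])cc1)[CH2:4][O:9][BH2:6]`. The step drawn here, read from left to right, is a hydride shift from boron to carbon in the Lewis adduct of a borane and a carbonyl compound. What must change can be read off the drawing: H6-C4 forms, B6-H6 breaks, and C4-O9 drops to a single bond.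

How hard should that be? The forecaster reasoned that boron on O9 made C4 strongly electrophilic. It thought that the pull of the nitro group through the ring added to this. The forecaster expected an easy transfer from a hydrogen already so close to C4. And how far down should the product lie? The forecaster judged that a weak dative bond between oxygen and boron would become a strong covalent one. It reasoned that a neutral product should release energy on losing the charge separation.

Before any of this can be tested, what does the word barrier refer to? The level is ωB97M-V/def2-TZVP//B3LYP-D3(BJ)/def2-SVP in the gas phase and the energies are given in electronic energy, unless something else is named; a barrier is counted from the reactant at its lowest located minimum. On that convention the calculation finds a barrier in electronic energy above the reactant at its lowest located minimum at ωB97M-V/def2-TZVP//B3LYP-D3(BJ)/def2-SVP in the gas phase that comes to 14.6 kcal/mol. The blind forecast of 10.0 kcal/mol for the barrier in electronic energy above the reactant at its lowest located minimum at ωB97M-V/def2-TZVP//B3LYP-D3(BJ)/def2-SVP in the gas phase was 4.6 kcal/mol too low.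

What has to be added to that bare number? Vibration comes first, giving a barrier in electronic energy with zero-point energy above the reactant at its lowest located minimum at ωB97M-V/def2-TZVP//B3LYP-D3(BJ)/def2-SVP in the gas phase that comes to 13.4 kcal/mol. Thermal terms then bring a barrier in enthalpy above the reactant at its lowest located minimum at ωB97M-V/def2-TZVP//B3LYP-D3(BJ)/def2-SVP in the gas phase that comes to 13.3 kcal/mol. The free energy of activation is the gap in free energy between the saddle point and the reactant, the quantity on which a rate constant depends. Its first form here is a barrier in free energy (harmonic, 1 atm) above the reactant at its lowest located minimum at ωB97M-V/def2-TZVP//B3LYP-D3(BJ)/def2-SVP in the gas phase that comes to 12.8 kcal/mol. Does the handling of soft vibrations matter? Treating them after Grimme brings a barrier in free energy (low modes after Grimme, 1 atm) above the reactant at its lowest located minimum at ωB97M-V/def2-TZVP//B3LYP-D3(BJ)/def2-SVP in the gas phase that comes to 13.2 kcal/mol. The standard state comes last: the harmonic route ends at a barrier in free energy (harmonic, 1 M) above the reactant at its lowest located minimum at ωB97M-V/def2-TZVP//B3LYP-D3(BJ)/def2-SVP in the gas phase that comes to 12.8 kcal/mol, and the other route at a barrier in free energy (low modes after Grimme, 1 M) above the reactant at its lowest located minimum at ωB97M-V/def2-TZVP//B3LYP-D3(BJ)/def2-SVP in the gas phase that comes to 13.2 kcal/mol.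

Does the number depend on the functional? The geometries can stay fixed while only the energies change hands. With the saddle point and the minima on both sides kept as optimised at B3LYP-D3(BJ)/def2-SVP, the barrier in electronic energy above the reactant at its lowest located minimum in the gas phase comes to 16.6 kcal/mol at B3LYP-D3(BJ)/def2-SVP, 15.8 kcal/mol at M06-2X/6-31G(d), 14.3 kcal/mol at PBE0-D3(BJ)/def2-TZVP, 14.3 kcal/mol at ωB97X-D/6-311+G(d,p) and 14.6 kcal/mol at ωB97M-V/def2-TZVP. Each alternative can then be set against the level of the geometry. In the first comparison, in electronic energy in the gas phase, the change from B3LYP-D3(BJ)/def2-SVP to M06-2X/6-31G(d)//B3LYP-D3(BJ)/def2-SVP moves the barrier, counted from the reactant at its lowest located minimum, by 0.8 kcal/mol, which counts as about the same. In the second, in electronic energy in the gas phase, the change from B3LYP-D3(BJ)/def2-SVP to PBE0-D3(BJ)/def2-TZVP//B3LYP-D3(BJ)/def2-SVP lowers the barrier, counted from the reactant at its lowest located minimum, by 2.3 kcal/mol. And in the third, in electronic energy in the gas phase, the change from B3LYP-D3(BJ)/def2-SVP to ωB97X-D/6-311+G(d,p)//B3LYP-D3(BJ)/def2-SVP lowers the barrier, counted from the reactant at its lowest located minimum, by 2.3 kcal/mol.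

Where does the step lead? The path has a reaction energy in electronic energy between the minima at the two ends of the path at ωB97M-V/def2-TZVP//B3LYP-D3(BJ)/def2-SVP in the gas phase that comes to -40.5 kcal/mol. The geometry's functional yields a reaction energy in electronic energy between the minima at the two ends of the path at B3LYP-D3(BJ)/def2-SVP in the gas phase that comes to -39.9 kcal/mol. The step also shows a reaction energy in electronic energy between the separate, relaxed molecules of the two sides at ωB97M-V/def2-TZVP//B3LYP-D3(BJ)/def2-SVP in the gas phase that comes to -40.2 kcal/mol. The blind forecast of -32.0 kcal/mol for the reaction energy in electronic energy between the separate, relaxed molecules of the two sides at ωB97M-V/def2-TZVP//B3LYP-D3(BJ)/def2-SVP in the gas phase was 8.2 kcal/mol too high.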